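`C/[N+:8]([CH2-:5])=[CH:7]\C.C[C:4]#[C:6]CO`

One group changes, and I start there: the group on C6. The hydroxymethyl member runs as `C/[N+:8]([CH2-:5])=[CH:7]\C.C[C:4]#[C:6]CO>>C[N:8]1[CH2:5][C:4](C)=[C:6](CO)[C@H:7]1C`. The ethyl member runs as `C/[N+:8]([CH2-:5])=[CH:7]\C.CC[C:6]#[C:4]C>>CC[C:6]1=[C:4](C)[CH2:5][N:8](C)[C@H:7]1C`. Both members share the partner `[CH2-]/[N+](C)=C/C`.

I read the atoms. C5 is a methylene end on N8. C7 is double-bonded to N8 and carries a methyl group. C4 and C6 are the two carbons of the triple bond, and C4 carries a methyl group in both members. Two bonds form: C7-C6 and C5-C4. C7-N8 drops to a single bond. The triple bond C6-C4 drops to a double bond, and the product holds a ring of five atoms.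

The varied group therefore sits directly on an atom that gains a bond. That is my starting point. What happens to the barrier? How long is C7-C6 in each member? Does C5-C4 differ at all? Where does each step end?

I want the barrier now, and the convention comes in here: unless something else is named, barriers are counted from the separated molecules and given in electronic energy, in the gas phase, at ωB97M-V/def2-TZVP//B3LYP-D3(BJ)/def2-SVP. I put hydroxymethyl and ethyl side by side: from the hydroxymethyl member to the ethyl member the barrier in electronic energy above the separated molecules at ωB97M-V/def2-TZVP//B3LYP-D3(BJ)/def2-SVP in the gas phase goes up by 2.8 kcal/mol, from -1.6 kcal/mol to 1.2 kcal/mol.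

Next I open the two transition states, and I fix my terms for charges and progress: the bond orders are of Wiberg's kind, in the IAO basis and the charges are IAO charges, at B3LYP-D3(BJ)/def2-SVP.

The changed group sits on C6, and C7-C6 ends there. I take that bond now. C7-C6 at the transition state of the hydroxymethyl member, 2.60 Å, is longer than that bond at the transition state of the ethyl member, 2.56 Å.

Then the carbon that carries the group. The optimised structures place -0.13 e on C6 at the transition state of the hydroxymethyl member and -0.11 e on C6 at the transition state of the ethyl member.

Now the other new bond and the remaining reacting carbons: the two members are about the same in the C5-C4 distance, the charge on C7, the charge on C5 and the charge on C4, all at the transition state.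

I turn to each member by itself. Which of its two new bonds is the shorter? C7-C6 at the transition state of the hydroxymethyl member, 2.60 Å, is longer than C5-C4, 2.53 Å. C5-C4 at the transition state of the ethyl member, 2.52 Å, is shorter than C7-C6, 2.56 Å.

Distance is one measure, and progress is another. How evenly do the bonds change? C5-C4 and C7-C6 are about equally far along at the transition state of the hydroxymethyl member, and at the transition state of the ethyl member, C5-C4 and C7-C6 are about equally far along.

Where on the path do these saddle points stand? In the calculation, the transition state is early in both members.

I move to the end of the step: the reaction energy in electronic energy between the separate, relaxed molecules of the two sides at ωB97M-V/def2-TZVP//B3LYP-D3(BJ)/def2-SVP in the gas phase for the ethyl member, -89.7 kcal/mol, is higher than that for the hydroxymethyl member, -91.6 kcal/mol.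

Last, I look at the barrier again: the barrier in electronic energy above the separated molecules at B3LYP-D3(BJ)/def2-SVP in the gas phase for the ethyl member, -1.0 kcal/mol, is higher than that for the hydroxymethyl member, -3.6 kcal/mol.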